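Notes to self, starting at the reactant end of the path, with each atom bonded as drawn: `C1CC1[NH2+:5][BH3-:7].COCC[CH:3]=[O:4]>>C1CC1[NH:5][BH2:7].COCC[CH2:3][OH:4]`. As drawn, from left to right, this step is a transfer of two hydrogens from an amine borane to a carbonyl group.

On the left stands `[BH3-:7][NH2+:5]C1CC1`. N5 carries the three-membered carbon ring, B7, H5 and one further hydrogen, and it bears the formal plus charge. B7 bears the formal minus and carries H7 plus two further hydrogens. Beside it stands `COCC[CH:3]=[O:4]`: a chain with a methoxy group at one end and an aldehyde at the other, two methylene groups between them, and C3 doubly bonded to O4. On the right stand `[BH2:7][NH:5]C1CC1` and `COCC[CH2:3][OH:4]`. The formal charges are gone from N5 and B7, and the chain now ends in an alcohol, with the former H7 on C3 and the former H5 on O4.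

Reading the labels: H5 leaves N5 for O4, and H7 leaves B7 for C3. So two bonds form, H5-O4 and H7-C3, and two break, H5-N5 and B7-H7. C3-O4 drops to a single bond. Three things to pin down on the path: where the transition state lies, how high it stands, and the order of the bond changes.

Conventions: the level is B3LYP-D3(BJ)/def2-SVP in the gas phase, the energies are given in electronic energy and a barrier is counted from the complex of the two partners, unless something else is named. For bonds: the bond orders are of Wiberg's kind, in the IAO basis.

The atoms to watch are H5 and H7: at 3% of the stretch of the path in which the bonds change, the electronic energy at B3LYP-D3(BJ)/def2-SVP in the gas phase is 6.8 kcal/mol above the complex of the two partners, with H5-O4 at 1.71 Å (bond order 0.09), H7-C3 at 1.98 Å (0.08), H5-N5 at 1.04 Å (0.80), B7-H7 at 1.24 Å (0.88).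

Where does the transition state lie? 40% of the stretch of the path in which the bonds change lies before the transition state. How high does it stand? The calculation finds an 11.2 kcal/mol barrier at B3LYP-D3(BJ)/def2-SVP in the gas phase, in electronic energy, above the complex of the two partners. Right beside it stands a 15.0 kcal/mol barrier at ωB97M-V/def2-TZVP//B3LYP-D3(BJ)/def2-SVP in the gas phase, in electronic energy, above the complex of the two partners.

How far have the four bonds got at that point? At the transition state the four forming and breaking bonds stand, on average, at 36% of their change in bond order; under 40% counts as early and over 60% as late, so it is early; the per cent of the stretch measures something else, the place on the way. How do the two new bonds, H5-O4 and H7-C3, compare there? At the transition state, H5-O4 is less advanced than H7-C3. And the two breaking ones? B7-H7 is further along than H5-N5 at the transition state.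

Now the order. Do H5-O4 and H5-N5 change together or one after the other? Along the path H5-O4 and H5-N5 change together. Where does each of the two reach the middle of its change? H5-O4 has made half of its change by 47% of the stretch of the path in which the bonds change, and H5-N5 has made half of its change by 48% of that stretch. What about the bonds at H7, B7-H7 and H7-C3? B7-H7 has made half of its change by 41% of that stretch, and H7-C3 has made half of its change by 42% of that stretch. The path runs in one stage.

Back to H5 and H7 and their four bonds: at 51% of the stretch of the path in which the bonds change, the electronic energy at B3LYP-D3(BJ)/def2-SVP in the gas phase is 5.7 kcal/mol above the complex of the two partners, with H5-O4 at 1.10 Å (bond order 0.57), H7-C3 at 1.21 Å (0.66), H5-N5 at 1.39 Å (0.32), B7-H7 at 1.51 Å (0.28).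

The path goes on beyond the point at 51% of that stretch: the energy there is still 21.5 kcal/mol above the minimum at the product end of the path. The calculation assigns the step a reaction energy of -15.8 kcal/mol at B3LYP-D3(BJ)/def2-SVP in the gas phase, in electronic energy, between the minima at the two ends of the path.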